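Start with what is drawn. The reactant `N[C@H:3]([CH:9]=O)[CH:8](O)[OH:5]` has a central carbon, C3, that carries an amino group. On one side of C3 sits the aldehyde carbon C9 with its carbonyl oxygen. On the other side sits C8, which bears two hydroxyl groups, one of them through O5. The products are `N/[CH:3]=[CH:8]\O` and `O=[CH:9][OH:5]`. To get there, a new bond C9-O5 forms. The bond C3-C9 breaks, and the bond C8-O5 breaks as well. The bond C8-C3 rises to a double bond. The four atoms C3, C8, O5 and C9 make up the ring of the transition state, so the hydroxyl oxygen is handed from one neighbour of C3 to the other while the aldehyde carbon leaves with it.

What would one expect from these structures alone? The forecaster reasoned that the carbonyl oxygen makes C9 open to attack by O5, much as a hydroxyl group adds to an aldehyde. It therefore expected the new bond to oxygen to lead and the two cleavages to come afterwards. The forecaster thought that the remaining hydroxyl group on C8 and the amino group on C3 would feed their lone pairs into the growing double bond, so that the cleavages would cost less once the ring was closing. It expected a single transition state but a path that would read as an addition followed by a fragmentation. The forecaster judged that the transition state should lie about midway between the two ends. The forecaster held that a thermal four-centre event pays a penalty in orbital overlap, and it expected the barrier to be costly even with the donor groups in place.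

Now for the path itself. Two conventions come in here: charges are IAO charges and bond orders are Wiberg bond orders in the IAO basis, and unless something else is named, an energy here is an electronic energy at B3LYP-D3(BJ)/def2-SVP in the gas phase, and a barrier is counted from the minimum at the reactant end of the path.

The place to look is the top of the path, at the three bonds around O5 and C9. The calculation gives the following there: 42% into the stretch of the path in which the bonds change, the electronic energy at B3LYP-D3(BJ)/def2-SVP in the gas phase stands at 44.4 kcal/mol above the minimum at the reactant end of the path; C9-O5 is 1.58 Å long (bond order 0.67), C3-C9 is 1.65 Å long (0.77), C8-O5 is 2.06 Å long (0.26). That top corresponds to a barrier of 44.4 kcal/mol in electronic energy above the minimum at the reactant end of the path at B3LYP-D3(BJ)/def2-SVP in the gas phase. With the second functional on the same geometries the calculation gives a barrier of 48.5 kcal/mol in electronic energy above the minimum at the reactant end of the path at ωB97M-V/def2-TZVP//B3LYP-D3(BJ)/def2-SVP in the gas phase. On the height: the blind forecast of 44.0 kcal/mol for the barrier in electronic energy above the minimum at the reactant end of the path at B3LYP-D3(BJ)/def2-SVP in the gas phase came out 0.4 kcal/mol too low, which counts as a hit. On where the top lies: the blind forecast that the transition state would be central holds: judged by how far the bond changes have come, the transition state is central.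

Which of the bonds moves when? For the carbon-carbon bond against the new bond to oxygen, the calculation finds that along the path C3-C9 lags behind C9-O5. Against the other bond to oxygen, along the path C3-C9 lags behind C8-O5. On the two bonds at O5: the blind forecast that C9-O5 would change before C8-O5 along the path is one that the numbers lean against: the bond orders at the top put C8-O5 ahead, though it does not lead by enough on every measure for a firm call.

What remains is the product end, where the thing to check is how the formic acid fragment stands with respect to C3 and C8. The calculation finds that 99% into the stretch of the path in which the bonds change, the electronic energy at B3LYP-D3(BJ)/def2-SVP in the gas phase stands at 10.5 kcal/mol above the minimum at the reactant end of the path; C9-O5 is 1.34 Å long (bond order 1.10), C3-C9 is 2.50 Å long (0.06), C8-O5 is 2.74 Å long (0.00).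

On the shape of the path as a whole: the blind forecast that the path would run in two stages does not hold: the path has a single stage.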